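At the reactant end of the path stand the two partners of the reaction `CC(C)/[CH:5]=[S+:1]/[O-:2].CS[C:4](C)=[CH2:7]>>CS[C@:4]1(C)[O:2][S:1][C@@H:5](C(C)C)[CH2:7]1`. As drawn, from left to right, this step is a 1,3-dipolar cycloaddition of a sulfine (a thiocarbonyl oxide) to an alkene. This sulfine has two forms, and this step starts from the one with the larger group on carbon across from the oxygen; its barrier and reaction energy count from that form alone.

The sulfine `CC(C)/[CH:5]=[S+:1]/[O-:2]` reacts through the three atoms C5, S1 and O2. C5 is double-bonded to S1, and S1 is singly bonded to O2. S1 bears a formal positive charge and O2 a formal negative charge. C5 also carries an isopropyl group and one hydrogen. The alkene `CS[C:4](C)=[CH2:7]` offers its double bond between C7 and C4. C7 is a methylene end with two hydrogens, and C4 carries a methyl group and a methylthio group. The labels pair the ends of the two partners: C5 meets C7, and O2 meets C4. Two bonds form, C5-C7 and O2-C4. C5-S1 drops to a single bond, and C7-C4 drops to a single bond. The drawn product has a five-membered ring of S1, O2, C4, C7 and C5, and no formal charges remain. In that ring, C4 keeps its methyl and methylthio groups and is bonded to O2, while C5 keeps its isopropyl group and is bonded to S1. C7 is now a ring methylene between C5 and C4. Three matters remain open from the drawing alone: the place of the transition state, its height, and the order in which the two new bonds grow.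

Two conventions apply along the path. Unless something else is named, an energy here is an electronic energy at B3LYP-D3(BJ)/def2-SVP in the gas phase and a barrier is counted from the complex of the two partners. The transition state computed for this step is the endo one. Endo and exo go by the alkene's methyl group here, and not by its thioether group. Bond orders are Wiberg bond orders in the IAO basis.

The atoms to look at are C5 and C7, then O2 and C4. For these two pairs, the point at 24% of the stretch of the path in which the bonds change has an electronic energy at B3LYP-D3(BJ)/def2-SVP in the gas phase of 13.1 kcal/mol above the complex of the two partners, with 2.26 Å for C5-C7 (bond order 0.27), 2.71 Å for O2-C4 (0.10).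

Where does the transition state lie? 34% of the stretch of the path in which the bonds change lies before the transition state. Early or late is judged here by the bond orders: on average the two forming bonds have come 31% of their way at the transition state (early under 40%, late over 60%), which makes it early; the place on the way, in per cent of the stretch, is a second measure.

How high does it stand? The computed climb comes out as a 14.2 kcal/mol barrier above the complex of the two partners, in electronic energy at B3LYP-D3(BJ)/def2-SVP in the gas phase. Beside it stands a 20.2 kcal/mol barrier above the complex of the two partners, in electronic energy at ωB97M-V/def2-TZVP//B3LYP-D3(BJ)/def2-SVP in the gas phase.

Which of the two new bonds has come further at the transition state? C5-C7 is further along than O2-C4 at the transition state.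

Do C5-C7 and O2-C4 change together or one after the other? Along the path O2-C4 lags behind C5-C7. C5-C7 has made half of its change by 36% of the stretch of the path in which the bonds change, and O2-C4 has made half of its change by 69% of that stretch. Along the path the bonds change in one stage.

Back at C5, C7, O2 and C4, the point at 75% of the stretch of the path in which the bonds change has an electronic energy at B3LYP-D3(BJ)/def2-SVP in the gas phase of 5.6 kcal/mol below the complex of the two partners, with 1.58 Å for C5-C7 (bond order 0.95), 2.04 Å for O2-C4 (0.55). At 75% of that stretch the path is not yet at its end: the energy there lies 31.0 kcal/mol above the minimum at the product end of the path. The calculation gives a reaction energy of -36.6 kcal/mol between the minima at the two ends of the path, in electronic energy at B3LYP-D3(BJ)/def2-SVP in the gas phase. A basis as small as def2-SVP describes oxidised sulfur poorly. This step's reaction energy is better taken from ωB97M-V/def2-TZVP, which on the same geometries gives -31.9 kcal/mol.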